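The forecaster thought of a dipole and an alkene on seeing these two structures. Here they are on the board, with the arrow between them: `CC(=O)[CH:4]=[N+:2]=[N-:1].CC[CH:3]=[C:8](C)C>>CC[C@@H:3]1[C@@H:4](C(C)=O)[N:2]=[N:1][C:8]1(C)C`. The step drawn here, read from left to right, is a 1,3-dipolar cycloaddition of a diazo compound to an alkene. Partner A is `CC(=O)[CH:4]=[N+:2]=[N-:1]`, which bears N1, N2 and C4, and partner B is `CC[CH:3]=[C:8](C)C`, which bears C3 and C8. Reading the drawing, we see two bonds form, C4-C3 and N1-C8, and the product is a five-membered ring that holds both nitrogens, with the acetyl group on C4 and two methyl groups on C8.

The forecaster pictured partner A as the dipole, with C4 and N1 closing onto C3 and C8. The forecaster reasoned that the acetyl group on C4 would draw electron density from the dipole. It reasoned that the main contact would then run from the filled alkene orbital to the empty dipole orbital. The forecaster argued that C3 would be the more nucleophilic end of the alkene because positive charge would sit better on C8. The forecaster expected C4-C3 to run ahead and N1-C8 to trail. The carbon-carbon bond should be considerably shorter at the transition state and well advanced, while the nitrogen-carbon bond should be long and barely begun. The two methyl groups on C8 should also keep N1 at a distance.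

On the barrier, the forecaster judged the dipole moderately activated by its ketone and the trisubstituted alkene unactivated. It concluded that the electronic match would be only fair and that the load at C8 would be real. The forecaster inferred a figure for the barrier from that match and that load. It reasoned that two pi bonds giving two sigma bonds in a ring would make the step strongly exothermic. It concluded that the transition state should lie early.

Now we open the calculation at the saddle point, which carries a single imaginary frequency of 464i cm-1. The optimised structure has a C4-C3 distance of 2.27 Å at the transition state. The forecast of 2.20 Å for C4-C3 came out 0.07 Å too short, which counts as a hit. At the nitrogen end of the closing ring we read an N1-C8 distance of 2.19 Å. The forecast of 2.65 Å for N1-C8 came out 0.46 Å too long.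

How much bonding stands across these two gaps? The charges are IAO charges and the bond orders are of Wiberg's kind, in the IAO basis, at B3LYP-D3(BJ)/def2-SVP. Across them the calculation finds a C4-C3 bond order of 0.34 at the transition state and an N1-C8 bond order of 0.33. In the framework around them we have a C4-N2 bond order of 1.22, a C3-C8 bond order of 1.49 and an N2-N1 bond order of 2.25.

How far has each new bond come? C4-C3 has made 35% of its change in bond order, and N1-C8 has made 34% of its change in bond order. The structure has a synchronicity of 0.99 at the transition state, and C4-C3 and N1-C8 are about equally far along at the transition state. The blind forecast that C4-C3 would run well ahead of N1-C8 does not hold. On average the two forming bonds stand at 35% of their change in bond order at the transition state. The blind forecast that the transition state would be early holds: this is an early transition state.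

Let us turn to the energies. The setting, unless another is named: enthalpy, ωB97M-V/def2-TZVP//B3LYP-D3(BJ)/def2-SVP, the gas phase, with a barrier measured from the separated molecules. We begin with the price of bending each molecule into its saddle-point shape. The electronic distortion energy of partner A at B3LYP-D3(BJ)/def2-SVP in the gas phase, 24.8 kcal/mol, is larger than that of partner B, 10.6 kcal/mol. Between the two distorted partners the calculation sets an electronic interaction energy of -19.9 kcal/mol between the two distorted partners at the transition state at B3LYP-D3(BJ)/def2-SVP in the gas phase. The 24.8 kcal/mol of electronic energy to distort partner A, the 10.6 kcal/mol of electronic energy to distort partner B and the electronic interaction energy of -19.9 kcal/mol between them add up to the barrier of 15.5 kcal/mol in electronic energy above the separated molecules at B3LYP-D3(BJ)/def2-SVP in the gas phase.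

Over the whole step we write down a reaction energy of -31.2 kcal/mol at ωB97M-V/def2-TZVP//B3LYP-D3(BJ)/def2-SVP in the gas phase, in enthalpy, between the separate, relaxed molecules of the two sides. In enthalpy the climb comes out as a 20.8 kcal/mol barrier at ωB97M-V/def2-TZVP//B3LYP-D3(BJ)/def2-SVP in the gas phase, in enthalpy, above the separated molecules. The blind forecast of 22.0 kcal/mol for the barrier in enthalpy above the separated molecules at ωB97M-V/def2-TZVP//B3LYP-D3(BJ)/def2-SVP in the gas phase came out 1.2 kcal/mol too high, which counts as a hit.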